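The alkene `O=[N+]([O-])/[CH:9]=[CH:2]/C1CC1` has two different ends. Its double bond joins C9, which bears the nitro group, to C2, which bears the cyclopropyl ring, and each of these carbons also keeps one hydrogen. The dipole `[CH:5]#[N+:1][O-:6]` is a chain of three heavy atoms. C5 carries one hydrogen and no other group, N1 stands in the middle with a formal positive charge, and O6 stands at the other end with a formal negative charge.

Which atoms can join up? Each end of the dipole can reach either alkene carbon, and that opens two paths. On the path named nitro-bearing carbon at oxygen, `[CH:5]#[N+:1][O-:6].O=[N+]([O-])/[CH:9]=[CH:2]/C1CC1>>O=[N+]([O-])[C@H:9]1[O:6][N:1]=[CH:5][C@@H:2]1C1CC1`, the new bonds are C5-C2 and O6-C9. On the path named nitro-bearing carbon at carbon, `[CH:5]#[N+:1][O-:6].O=[N+]([O-])/[CH:9]=[CH:2]/C1CC1>>O=[N+]([O-])[C@@H:9]1[CH:5]=[N:1][O:6][C@H:2]1C1CC1`, the new bonds are C5-C9 and O6-C2. Each product is a ring of five atoms, and in both C2-C9 drops to a single bond and C5-N1 drops from a triple to a double bond. In `O=[N+]([O-])[C@H:9]1[O:6][N:1]=[CH:5][C@@H:2]1C1CC1` the nitro group stands on the ring carbon bonded to O6, and in `O=[N+]([O-])[C@@H:9]1[CH:5]=[N:1][O:6][C@H:2]1C1CC1` it stands on the ring carbon bonded to C5.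

Which pairing should the structures favour? The forecaster reasoned that the nitro group would pull electron density out of the double bond unevenly. It reasoned that C2 would become the strongly electrophilic site. To the forecaster, the filled orbital of the dipole should be concentrated on O6. The best match should put O6 onto C2 and C5 onto C9. The forecaster expected that the nitro-bearing carbon at carbon path would have the lower barrier. The other pairing should be paid for at the transition state. The forecaster judged that the gap between the barriers would be clear, with no substituent on C5 to act against the polarization.

What follows is electronic energy at ωB97M-V/def2-TZVP on geometries from B3LYP-D3(BJ)/def2-SVP in the gas phase wherever nothing else is named, with each barrier counted from the separated molecules. On the order of the two barriers, the blind forecast that the nitro-bearing carbon at carbon path would have the lower barrier holds: the barrier in electronic energy above the separated molecules at ωB97M-V/def2-TZVP//B3LYP-D3(BJ)/def2-SVP in the gas phase on the nitro-bearing carbon at oxygen path, 15.7 kcal/mol, is higher than that on the nitro-bearing carbon at carbon path, 13.8 kcal/mol. The blind forecast of 3.0 kcal/mol for the gap by which the nitro-bearing carbon at carbon path would lie below the other, both barriers taken in electronic energy above the separated molecules at ωB97M-V/def2-TZVP//B3LYP-D3(BJ)/def2-SVP in the gas phase, came out 1.1 kcal/mol too large, which counts as a hit.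

What do the two transition states look like? Bond orders are Wiberg bond orders in the IAO basis, at B3LYP-D3(BJ)/def2-SVP. At the saddle point of either path the reacting atoms form a ring of five atoms. The optimised structure on the nitro-bearing carbon at oxygen path has C5-C2 at 2.10 Å and O6-C9 at 2.35 Å at the transition state of the nitro-bearing carbon at oxygen path. C5-C2 stands at 36% of its change in bond order, and O6-C9 stands at 20% of its change in bond order. Of these two new bonds, then, C5-C2 is further along than O6-C9 at the transition state of the nitro-bearing carbon at oxygen path.

The same question goes to the other path. Its saddle point shows C5-C9 at 2.17 Å and O6-C2 at 2.31 Å at the transition state of the nitro-bearing carbon at carbon path. C5-C9 stands at 31% of its change in bond order, and O6-C2 stands at 25% of its change in bond order.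

Where do these two saddle points stand along their paths? The transition state is early in both paths.

What separates the two paths in height? The barrier in electronic energy above the separated molecules at ωB97M-V/def2-TZVP//B3LYP-D3(BJ)/def2-SVP in the gas phase of the nitro-bearing carbon at oxygen path lies 1.9 kcal/mol above that of the nitro-bearing carbon at carbon path. The nitro-bearing carbon at carbon path is favoured over the nitro-bearing carbon at oxygen path, of the paths computed.

What of the products at the end of each path? In the calculation, the reaction energy in electronic energy between the separate, relaxed molecules of the two sides at ωB97M-V/def2-TZVP//B3LYP-D3(BJ)/def2-SVP in the gas phase on the nitro-bearing carbon at carbon path, -45.6 kcal/mol, is higher than that on the nitro-bearing carbon at oxygen path, -47.1 kcal/mol.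

One last question remains, on the two barriers at the level of the geometries. The calculation finds that the barrier in electronic energy above the separated molecules at B3LYP-D3(BJ)/def2-SVP in the gas phase on the nitro-bearing carbon at carbon path, 9.6 kcal/mol, is lower than that on the nitro-bearing carbon at oxygen path, 11.3 kcal/mol.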